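`c1ccc(C/[CH:2]=[CH:8]\[CH2:6][SiH3:3])cc1`

The bonds at stake are Si3-C2, which has to be made, and Si3-C6, which has to be broken, in this reaction: `c1ccc(C/[CH:2]=[CH:8]\[CH2:6][SiH3:3])cc1>>c1ccc(C[C@H:2]([SiH3:3])[CH:8]=[CH2:6])cc1`. As drawn, from left to right, this step is a 1,3-silyl shift of an allylsilane.

On the left stands the allylsilane, built on a three-carbon chain running C2, C8, C6. C2 and C8 share the double bond, and the drawing sets their two carbon substituents cis to each other. C2 carries one hydrogen and a methylene group that links it to a phenyl ring. C6 is a methylene carbon bonded to C8 and to Si3, the silicon of a silyl group with three hydrogens.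

On the right stands an isomer of that molecule. Si3 passes from C6 to C2, C6-C8 rises to a double bond, and C8-C2 drops to a single bond. C6 is now the methylene end of a terminal alkene, holding two hydrogens and bonded to C8 alone. C2 holds four different groups: its hydrogen, the silyl group, the benzyl group and the vinyl group made of C8 and C6. The product is drawn with one defined configuration at this stereocentre.

All energies are electronic energies in the gas phase; one set of geometries, optimised at B3LYP-D3(BJ)/def2-SVP, serves both levels; each reaction energy is taken between the reactant and the product, each at its lowest located minimum. At B3LYP/def2-SVP this step's reaction energy is 4.0 kcal/mol; at B3LYP-D3(BJ)/def2-SVP it is 2.9 kcal/mol: the reaction energy shifts by -1.1 kcal/mol. For this class (227 counted steps), the shift has its median at -2.0 kcal/mol; -2.8 kcal/mol to -0.7 kcal/mol holds eight of ten; among those counted, this step lies inside that span. With a further step of this class in hand, the reaction energy at B3LYP-D3(BJ)/def2-SVP is estimated as the one at B3LYP/def2-SVP less 2.0 kcal/mol; the margin is 1.3 kcal/mol, that span's farthest reach from its median; such a margin covers the move from one level to the other and says nothing of the error left at the second. On this step: 4.0 kcal/mol less 2.0 kcal/mol gives 2.0 kcal/mol; the calculation at B3LYP-D3(BJ)/def2-SVP has 2.9 kcal/mol; 0.9 kcal/mol apart, inside the margin.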